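How high is the barrier of `C/[N:1]=[C:3](\c1ccccc1)[O:6][c:2]1ccccc1>>C[N:1]([C:3](c1ccccc1)=[O:6])[c:2]1ccccc1`, and how far does that barrier depend on the calculation behind it, here and on a next step of its kind?

The bond to be made is C2-N1, and the bond to be broken is C2-O6. The step drawn here, read from left to right, is a Chapman rearrangement. Let us read the reactant from its methyl end. A methyl group sits on N1, and N1 is joined by a double bond to C3. C3 carries a phenyl ring and O6. O6 is a single-bonded oxygen that links C3 to C2, and C2 is one carbon of a second phenyl ring. This molecule is an imidate. As drawn, the double bond has a fixed geometry: the methyl group on N1 stands on the same side as the phenyl ring on C3, and O6 stands on the opposite side. Neither of the two phenyl rings carries a substituent, and none of N1, C3 and O6 bears a hydrogen.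

The ring that holds C2 is the group that changes its partner: it is attached to O6 on the left and to N1 on the right. Reactant and product are isomers, with one molecule on each side of the arrow. Two further bonds change their order while staying in place: C3-N1 drops to a single bond, and O6-C3 rises to a double bond. The product is a tertiary amide: C3 is now a carbonyl carbon that keeps its phenyl ring, and N1 now bears the methyl group, C3 and the phenyl ring through C2.

On geometries from B3LYP-D3(BJ)/def2-SVP throughout: electronic energies in the gas phase, with barriers from the reactant at its lowest located minimum. At M06-2X/def2-TZVP this step's barrier is 43.0 kcal/mol, at ωB97M-V/def2-TZVP 40.2 kcal/mol: a move by -2.8 kcal/mol. Of its class 117 steps are computed alike: for them that move has a median of -3.1 kcal/mol, and eight of ten lie between -3.9 kcal/mol and -2.7 kcal/mol: this step lies inside that span. The barrier at M06-2X/def2-TZVP with the class's median added came within 0.8 kcal/mol of the barrier at ωB97M-V/def2-TZVP in eight of ten or more of these steps: allow for as much on a next step of the class. On this step itself 43.0 kcal/mol with the median added gives 39.9 kcal/mol, 0.3 kcal/mol from the 40.2 kcal/mol at ωB97M-V/def2-TZVP: within that allowance; without the median added the miss is 2.8 kcal/mol; this step is itself among the 117 steps counted.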